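`CN(C)C(=O)[C@@H:6](C)[CH2:1][O:8][C:3](C)=[O:4]>>C[C:3]([OH:4])=[O:8].CN(C)C(=O)[C:6](C)=[CH2:1]`

`COC[C@H:6](C)[CH2:1][O:8][C:3](C)=[O:4]>>COC[C:6](C)=[CH2:1].C[C:3](=[O:8])[OH:4]`

The two reactions drawn here belong to one class: read from left to right, each is an ester pyrolysis (syn elimination of an acid from a carboxylic or carbonic ester).

The single change between the two structures is the group on C6: the dimethylcarbamoyl member has a carbonyl carbon bonded to a dimethylamino nitrogen there, and the methoxymethyl member has a methylene bonded to a methoxy oxygen. The rest of the two reactants is the same. Each is an acetate ester of a primary alcohol: C1 is a methylene bonded to the ester oxygen O8, O8 is bonded to the acetyl carbon C3, and C3 carries the carbonyl oxygen O4. C6 is bonded to C1 and also bears a methyl group and the hydrogen H6. In both reactions H6-O4 forms, H6-C6 breaks and C1-O8 breaks, and these reacting atoms form a ring of six atoms at the transition state. C6-C1 rises to a double bond, O8-C3 rises to a double bond, and C3-O4 drops to a single bond. The changed group therefore sits directly on a reacting atom, the carbon that gives up H6. Each reaction gives acetic acid and an alkene, with a methylene end at C1: an unsaturated amide for the dimethylcarbamoyl member, an allylic methyl ether for the methoxymethyl member.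

At 1.0 kcal/mol or less a gap counts as too close to call; both levels are asked on one set of geometries, optimised at B3LYP-D3(BJ)/def2-SVP; either member's barrier starts from the reactant at its lowest located minimum; the kind of energy and the medium stay the same throughout: electronic energy, in the gas phase.

The dimethylcarbamoyl member comes to a barrier of 48.6 kcal/mol at B3LYP-D3(BJ)/def2-SVP, the methoxymethyl member to one of 50.0 kcal/mol, a gap of 1.4 kcal/mol with the dimethylcarbamoyl member as the lower.

The dimethylcarbamoyl member's barrier stands at 47.1 kcal/mol and the methoxymethyl member's at 48.0 kcal/mol at B3LYP-D3(BJ)/def2-TZVP; at 0.9 kcal/mol apart the two are too close to call.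

The barriers move by -1.5 kcal/mol for the dimethylcarbamoyl member and by -2.0 kcal/mol for the methoxymethyl member between B3LYP-D3(BJ)/def2-SVP and B3LYP-D3(BJ)/def2-TZVP; the gap between the two, counted as the methoxymethyl member's barrier less the dimethylcarbamoyl member's, changes from +1.4 kcal/mol to +0.9 kcal/mol, by 0.5 kcal/mol.

Over 157 counted pairs, made of 169 reactions of this class, the sizes of the moves have these medians: 1.2 kcal/mol for a barrier, 0.5 kcal/mol for a gap; for eight of ten gaps the move is 1.2 kcal/mol or less; 105 of the pairs have a gap that is called at B3LYP-D3(BJ)/def2-SVP: at B3LYP-D3(BJ)/def2-TZVP the order is kept in 94 of these, turned round in none and too close to call in 11; the count holds this pair too.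

When a further pair of the class is taken up, the gap at B3LYP-D3(BJ)/def2-SVP carries over to B3LYP-D3(BJ)/def2-TZVP as it is, within 1.2 kcal/mol in eight cases of ten; against a gap's 0.5 kcal/mol, a barrier's own median move is 1.2 kcal/mol: twice as much or more; these numbers are on the change of level alone, not on how true either level is.

Here the gap moves by 0.5 kcal/mol and so lies within the 1.2 kcal/mol that eight of ten keep; the dimethylcarbamoyl member has the lower barrier at B3LYP-D3(BJ)/def2-SVP; at B3LYP-D3(BJ)/def2-TZVP the two are too close to call.

How often such an estimate holds was counted on some computed cases of the class; for further cases it may hold less often.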